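`C[C:8]1(C)[O:4][CH:3]=[C:2]1C#N>>C[C:8](C)=[C:2](C#N)[CH:3]=[O:4]`

`C[C:8]1(C)[O:4][CH:3]=[C:2]1F>>C[C:8](C)=[C:2](F)[CH:3]=[O:4]`

One class holds both reactions shown: taken from left to right as drawn, either one is a four-electron ring opening of a 2H-oxete.

The single change between the two structures is one group: the cyano member carries a cyano group where the fluoro member carries a fluorine atom. On the left-hand side of each reaction stands a four-membered ring. Its atoms are C2, C3, O4 and C8, with a double bond between C2 and C3 and two methyl groups on C8. On the right-hand side the ring is gone, and an open-chain aldehyde stands in its place, with O4 as the aldehyde oxygen on C3. In both members O4-C8 breaks. O4-C3 rises to a double bond, C2-C8 rises to a double bond, and C3-C2 drops to a single bond. The changed group sits on C2 on each side, an atom whose bonds to C3 and C8 both change. C2 is also next to C8, one end of the broken bond.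

Neither the kind of energy nor the medium changes: each number is an electronic reaction energy in the gas phase; the same structures, those optimised at B3LYP-D3(BJ)/def2-SVP, are used at both levels; two reaction energies within 1.0 kcal/mol of each other are too close to call; otherwise the more negative one is named as the lower; both reaction energies are defined alike: the difference between the reactant and the product, each at its lowest located minimum, with the left-hand side subtracted.

At M06-2X/def2-TZVP the reaction energy of the cyano member is -19.6 kcal/mol and that of the fluoro member -27.6 kcal/mol: the fluoro member is lower in reaction energy by 8.0 kcal/mol.

At ωB97M-V/def2-TZVP, -19.4 kcal/mol is computed as the reaction energy of the cyano member, -27.4 kcal/mol as that of the fluoro member, so that the fluoro member lies 8.0 kcal/mol lower.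

The fluoro member's reaction energy less the cyano member's equals the energy of an exchange on paper, in which the fluoro member's reaction runs forwards and the cyano member's backwards.

On going from M06-2X/def2-TZVP to ωB97M-V/def2-TZVP the reaction energy of the cyano member shifts by +0.2 kcal/mol, the one of the fluoro member by +0.2 kcal/mol; the difference is -8.0 kcal/mol both times: unchanged to the tenth.

From 264 reactions of this class 368 pairs were formed and counted: 0.4 kcal/mol is the median size of a difference's change, 0.3 kcal/mol that of a reaction energy's shift; in eight pairs out of ten the change is 0.8 kcal/mol or less; ranking is possible at M06-2X/def2-TZVP for 296 pairs: at ωB97M-V/def2-TZVP the ranking comes out the same in 280, opposite in none, too close to call in 16; this pair was itself counted.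

Looking ahead to the next pair of this class, estimate the difference at ωB97M-V/def2-TZVP by the one at M06-2X/def2-TZVP; eight times out of ten the two lie within 0.8 kcal/mol; the lower member stays the lower in 280 of 296 pairs that can be ranked; here the difference is no steadier than a single reaction energy, whose median shift is 0.3 kcal/mol against 0.4 kcal/mol; the accuracy of either level is not what these counts test.

The rule holds exactly here: the difference is the same to the tenth at both settings; the fluoro member stays the lower member, at M06-2X/def2-TZVP and at ωB97M-V/def2-TZVP.

How often such an estimate holds was counted on some computed cases of the class; for further cases it may hold less often.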